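Which groups stand on the reacting atoms of `CCOC(=O)[C:5]1=[C:8](C(=O)OC)[CH2:6][S:7](=O)(=O)[CH2:9]1>>CCOC(=O)[C:5]([C:8](C(=O)OC)=[CH2:6])=[CH2:9].O=[S:7]=O`? C5 bears an ethyl ester group and C8 a methyl ester group, and these two carbon atoms are joined by the double bond of the ring. C6 and C9 are methylene carbons, each with two hydrogens, and each is bonded to S7. S7 bears two oxo oxygens and is bonded to carbon at C6 and C9 alone. As drawn, from left to right, this step is a cheletropic loss of sulfur dioxide from a 3-sulfolene to a diene.

How is the ring of the reactant built? In `CCOC(=O)[C:5]1=[C:8](C(=O)OC)[CH2:6][S:7](=O)(=O)[CH2:9]1` the atoms C5, C8, C6, S7 and C9 close a five-membered ring. C6 links C8 to S7, and C9 links C5 to S7. The two ester groups stand on the two ring carbons that have no bond to sulfur.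

Which bonds are lost? Two bonds break: C6-S7 and C9-S7. These are the two bonds that tie S7 to the ring, and S7 departs with its two oxygens as `O=S=O`. The chain C6, C8, C5, C9 is already connected in the ring, and no new connection between atoms appears anywhere in the step.

What is new in the organic product? In the diene `[CH2:6]=[C:8]([C:5](=[CH2:9])C(=O)OCC)C(=O)OC`, C6-C8 rises to a double bond and C5-C9 rises to a double bond, while C8-C5 drops to a single bond. C6 and C9 are now methylene ends bonded to carbon alone, and the ester groups stay on C8 and C5, the inner carbons of the open chain.

Geometries from B3LYP-D3(BJ)/def2-SVP; on them electronic energies in the gas phase, barriers from the reactant at its lowest located minimum. This step's barrier reads 21.2 kcal/mol at B3LYP-D3(BJ)/def2-SVP and 26.9 kcal/mol at B3LYP-D3(BJ)/def2-TZVP, a move by +5.7 kcal/mol. For that change the class's median is +5.2 kcal/mol over 477 steps computed alike; eight of ten lie between +3.7 kcal/mol and +6.3 kcal/mol; this step lies inside that span. In eight of ten or more of these steps the class's median, added to the barrier at B3LYP-D3(BJ)/def2-SVP, gave the barrier at B3LYP-D3(BJ)/def2-TZVP to within 1.5 kcal/mol: on a next step of the class computed alike allow for that much. This step's own sum, 26.4 kcal/mol, misses its barrier at B3LYP-D3(BJ)/def2-TZVP by 0.5 kcal/mol: within the allowance. B3LYP-D3(BJ)/def2-TZVP puts this step's barrier too low: on the same geometries ωB97M-V/def2-TZVP gives 35.1 kcal/mol.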